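`C[C:2](C)=[N+:5](c1ccc(Cl)cc1)[BH3-:6]`

How high is the barrier of this step, and how far does that number differ from one level of theory to the next?

Start with what the drawing tells you. C2 carries two methyl groups and is drawn doubly bonded to N5. N5 also carries a phenyl ring with chlorine at its para position, and it is bonded to B6, which holds three hydrogens, one of them named H6. N5 bears a formal positive charge and B6 a formal negative one. The reaction as drawn is `C[C:2](C)=[N+:5](c1ccc(Cl)cc1)[BH3-:6]>>C[CH:2](C)[N:5](c1ccc(Cl)cc1)[BH2:6]`. Now compare the two sides atom by atom. On the right, the former H6 is bonded to C2 and B6 keeps two hydrogens, and neither atom carries a formal charge. So the H6-C2 bond forms, the B6-H6 bond breaks, and C2-N5 drops to a single bond.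

The step drawn here, read from left to right, is a hydride shift from boron to carbon in the Lewis adduct of a borane and an imine. The step starts from the Lewis adduct of the borane and the imine, and the B-N bond stays; this calculation treats that adduct alone, in the gas phase.

Now to your question. The saddle point and the minima on both sides were optimised at B3LYP-D3(BJ)/def2-SVP, the geometry's own level. Two other levels come in as single points on those geometries: ωB97M-V/def2-TZVP and ωB97X-D/def2-TZVP. What does going to each of them do to the barrier? And what height does the barrier have at each level? One convention comes in here: unless something else is named, an energy here is an electronic energy at B3LYP-D3(BJ)/def2-SVP in the gas phase, and a barrier is counted from the reactant at its lowest located minimum.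

Take the shifts one level at a time. Set against B3LYP-D3(BJ)/def2-SVP, ωB97M-V/def2-TZVP//B3LYP-D3(BJ)/def2-SVP moves the barrier, counted from the reactant at its lowest located minimum, by 0.0 kcal/mol, which counts as about the same, both in electronic energy in the gas phase. Now the second of the single-point levels. Set against B3LYP-D3(BJ)/def2-SVP, ωB97X-D/def2-TZVP//B3LYP-D3(BJ)/def2-SVP moves the barrier, counted from the reactant at its lowest located minimum, by 0.3 kcal/mol, which counts as about the same, both in electronic energy in the gas phase.

With the shifts told, we can turn to the heights themselves, in the same order. With the saddle point and the minima on both sides kept as optimised at B3LYP-D3(BJ)/def2-SVP, the barrier in electronic energy above the reactant at its lowest located minimum in the gas phase comes to 25.4 kcal/mol at B3LYP-D3(BJ)/def2-SVP, 25.4 kcal/mol at ωB97M-V/def2-TZVP and 25.7 kcal/mol at ωB97X-D/def2-TZVP.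

That leaves the energy between the two sides of the step, again level by level. The calculation gives a reaction energy of -24.3 kcal/mol in electronic energy between the separate, relaxed molecules of the two sides at B3LYP-D3(BJ)/def2-SVP in the gas phase. Next comes a reaction energy of -24.6 kcal/mol in electronic energy between the separate, relaxed molecules of the two sides at ωB97M-V/def2-TZVP//B3LYP-D3(BJ)/def2-SVP in the gas phase. The last entry is a reaction energy of -25.0 kcal/mol in electronic energy between the separate, relaxed molecules of the two sides at ωB97X-D/def2-TZVP//B3LYP-D3(BJ)/def2-SVP in the gas phase.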